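Exam question: follow the step below from its reactant end to its product end, and state where the transition state lies and how high the barrier stands.

At the reactant end of the path stand two molecules, the fluorinated ring `O=c1[nH]cccc1F` and one molecule of water, `O`. With labels on the reacting atoms, the reaction as drawn is `Fc1ccc[nH:1][c:3]1=[O:6].[OH2:5]>>Fc1ccc[n:1][c:3]1[OH:6].[OH2:5]`. The ring has six atoms, one of them nitrogen. All four species are drawn with no formal charge. In the reactant, N1 carries H1, and C3, the ring neighbour of N1, carries O6 by a double bond. The carbon bearing fluorine is the other ring neighbour of C3. The water oxygen O5 carries H5.

On the right of the arrow the ring is `[OH:6][c:3]1[n:1]cccc1F`: N1 bears no hydrogen and O6 carries the former H5. O5 carries the former H1 in the new water molecule, `[OH2:5]`. Bond by bond, H1-O5 and O6-H5 form. H1-N1 and O5-H5 break. C3-O6 drops to a single bond. Seen from the ring alone, a hydrogen leaves N1 and a hydrogen arrives at O6, with C3 between these two atoms. Seen from the water, O5 ends as it began, with two hydrogens, one of them a different atom: the former H1 in place of H5.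

As drawn, from left to right, this step is a tautomerisation by a 1,3-proton shift over one relay molecule.

Energies are given in electronic energy at B3LYP-D3(BJ)/ma-def2-SVP (with p functions on hydrogen) in a conductor-like polarizable continuum model of water and a barrier is counted from the complex of the two partners, unless something else is named; the geometries were optimised in that medium too. By bond order is meant the Wiberg bond order in the IAO basis, by charge the IAO charge.

The atoms to watch along the path are H1, H5, N1, O5 and O6. 26% into the stretch of the path in which the bonds change, the electronic energy at B3LYP-D3(BJ)/ma-def2-SVP (with p functions on hydrogen) in a conductor-like polarizable continuum model of water stands at 4.5 kcal/mol above the complex of the two partners; H1-O5 is 1.62 Å long (bond order 0.13), O6-H5 is 1.55 Å long (0.17), H1-N1 is 1.04 Å long (0.74), O5-H5 is 1.00 Å long (0.70).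

Where does the transition state lie? 54% of the stretch of the path in which the bonds change lies before the transition state.

How far have the four bonds changed there? At the transition state the four forming and breaking bonds stand, on average, at 52% of their change in bond order; under 40% counts as early and over 60% as late, so it is central; the per cent of the stretch measures something else, the place on the way.

How high does the barrier stand? The calculation gives a 16.4 kcal/mol barrier in electronic energy above the complex of the two partners at B3LYP-D3(BJ)/ma-def2-SVP (with p functions on hydrogen) in a conductor-like polarizable continuum model of water. Beside it stands a 17.3 kcal/mol barrier in electronic energy above the complex of the two partners at ωB97M-V/def2-TZVP//B3LYP-D3(BJ)/ma-def2-SVP (with p functions on hydrogen) in a conductor-like polarizable continuum model of water.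

The bonds to look at now are H1-N1 and O5-H5, which break, and H1-O5 and O6-H5, which form. 54% into the stretch of the path in which the bonds change, the electronic energy at B3LYP-D3(BJ)/ma-def2-SVP (with p functions on hydrogen) in a conductor-like polarizable continuum model of water stands at 16.4 kcal/mol above the complex of the two partners; H1-O5 is 1.19 Å long (bond order 0.46), O6-H5 is 1.25 Å long (0.41), H1-N1 is 1.33 Å long (0.42), O5-H5 is 1.19 Å long (0.46).

In the calculation, from the point at 54% of that stretch the energy has 10.5 kcal/mol yet to fall to the minimum at the product end of the path. The step has a reaction energy of 5.9 kcal/mol in electronic energy between the minima at the two ends of the path at B3LYP-D3(BJ)/ma-def2-SVP (with p functions on hydrogen) in a conductor-like polarizable continuum model of water.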